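Bonds to make in `CCC[c:10]1[n:4][n:9][cH:5][n:2][n:11]1.CO[C:1]#[CH:3]>>CCC[C@:10]12[N:4]=[N:9][C@H:5]([N:2]=[N:11]1)[CH:3]=[C:1]2OC`: C10-C1 and C5-C3 form, and C1-C3 drops to a double bond. The step drawn here, read from left to right, is a Diels-Alder reaction of an azine with an alkyne. The azine is `CCC[c:10]1[n:4][n:9][cH:5][n:2][n:11]1`, a six-membered ring running C10, N4, N9, C5, N2, N11, with its four nitrogens in two bonded pairs, N4 with N9 and N2 with N11. C10 and C5 stand opposite each other in that ring: C10 carries the propyl group, C5 carries a hydrogen. The alkyne is `[CH:3]#[C:1]OC`, methoxyacetylene: C1 carries the methoxy group through its oxygen, C3 carries a hydrogen. Note the pairing: the propyl-bearing carbon C10 bonds to the methoxy-bearing carbon C1, and the two hydrogen-bearing carbons, C5 and C3, bond to each other. The product `CCC[C@:10]12[N:11]=[N:2][C@H:5]([CH:3]=[C:1]1OC)[N:9]=[N:4]2` is a bicycle with C10 and C5 as bridgeheads, linked by three two-atom bridges: N4-N9 and N11-N2, both double bonds, and C1-C3. C10 now bears the propyl group, N4, N11 and C1; C5 bears its hydrogen, N9, N2 and C3. C10-N4, C10-N11, N2-C5 and N9-C5 are single bonds there. Measured from the separated molecules, the two barriers share one level, B3LYP-D3(BJ)/def2-SVP, which also gave geometries and harmonic frequencies; each gas counts as ideal, 1 atm, 298.15 K; in this class two molecules meet at the saddle point. Zero-point energy, thermal enthalpy and entropy all change on the way up; the first two changes, and minus the temperature times the third, make the electronic barrier a free energy of activation. The correction of +14.2 kcal/mol carries this step's electronic barrier, 13.0 kcal/mol, to the barrier in free energy, 27.2 kcal/mol. By itself the entropy term is +13.9 kcal/mol: two molecules that moved freely are one unit at the saddle point, and that motion is now vibration. 182 steps of the class are counted: their median correction is +14.5 kcal/mol, and four of five run from +12.5 kcal/mol to +16.4 kcal/mol; this step's correction lies inside that range. With only the electronic barrier of a further step in hand: add 14.5 kcal/mol, keep 2.0 kcal/mol as margin; at least four of five counted steps lay inside. The rule's answer for this step is 27.5 kcal/mol, the calculated barrier 27.2 kcal/mol; they part by 0.3 kcal/mol: inside the margin.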